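Groups at the reacting atoms, read straight off the drawing of `c1ccc([N+:2](=[CH2:9])[O-:3])cc1.N#CC[C:5]#[CH:6]>>N#CC[C:5]1=[CH:6][O:3][N:2](c2ccccc2)[CH2:9]1`: a phenyl ring on N2, two hydrogens on C9, a cyanomethyl group on C5, one hydrogen on C6.

The step drawn here, read from left to right, is a 1,3-dipolar cycloaddition of a nitrone to an alkyne.

The left side has two separate molecules. The nitrone `c1ccc([N+:2](=[CH2:9])[O-:3])cc1` has N2 with a formal plus charge, double-bonded to C9, the methylene end, and singly bonded to O3, which has the formal minus charge. The alkyne `N#CC[C:5]#[CH:6]` is terminal: C5 and C6 share the triple bond, and one methylene stands between C5 and the cyano group, so the cyano group is not directly on a reacting carbon.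

The right side is one molecule, `N#CC[C:5]1=[CH:6][O:3][N:2](c2ccccc2)[CH2:9]1`, with a five-membered ring of three carbons, one nitrogen and one oxygen, and with no formal charges.

New on the product side are two bonds: C9-C5 joins the methylene end to the alkyne carbon that has the cyanomethyl group, and O3-C6 joins the oxygen to the alkyne carbon that has the hydrogen. No bond breaks in the drawing. C9-N2 drops to a single bond, and C5-C6 drops from a triple to a double bond, the one double bond of the ring.

Reaction energies are differences between the separate, relaxed molecules of the two sides; all energies are electronic energies in the gas phase; both levels are run on one set of geometries, from B3LYP-D3(BJ)/def2-SVP.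

For this step the calculation gives a reaction energy of -56.8 kcal/mol at B3LYP-D3(BJ)/def2-SVP and of -48.7 kcal/mol at B3LYP-D3(BJ)/def2-TZVP: a shift of +8.1 kcal/mol.

Among the 416 steps counted for this class, the same change of level shifts the reaction energy by +7.6 kcal/mol in the median, by +6.4 kcal/mol to +8.9 kcal/mol in eight of ten; this step, one of those counted, lies inside that span.

For a further step of this class, the reaction energy at B3LYP-D3(BJ)/def2-TZVP is estimated as the one at B3LYP-D3(BJ)/def2-SVP plus 7.6 kcal/mol, usually to within 1.3 kcal/mol, as far as that span reaches from the median; what the margin covers is the shift's spread among the counted steps, not the error of either level.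

Worked on this step, -56.8 kcal/mol plus 7.6 kcal/mol makes -49.2 kcal/mol; the value computed at B3LYP-D3(BJ)/def2-TZVP is -48.7 kcal/mol, 0.5 kcal/mol away, inside the margin.

How often such an estimate holds was counted on some computed cases of the class; for further cases it may hold less often.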